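Which way round can these two molecules join, and how high is the barrier on each path?

Start with the drawings. In the diazo compound `CC(=O)[CH:9]=[N+:4]=[N-:5]`, C9 carries an acetyl group and one hydrogen. It is bonded to N4, which is bonded in turn to the end nitrogen N5. N4 is drawn with a positive formal charge and N5 with a negative one. In the alkyne `CC(C)[C:7]#[CH:2]`, the triple bond runs between C7, which carries the isopropyl group, and C2, which carries a hydrogen and nothing else.

The two ends of the diazo unit are C9 and N5, and each must bond to one alkyne carbon. There are two ways to pair them. The path called substituted carbon at carbon joins C9 to C7 and N5 to C2: `CC(=O)[CH:9]=[N+:4]=[N-:5].CC(C)[C:7]#[CH:2]>>CC(=O)[C@@H:9]1[N:4]=[N:5][CH:2]=[C:7]1C(C)C`. The path called substituted carbon at nitrogen joins C9 to C2 and N5 to C7: `CC(=O)[CH:9]=[N+:4]=[N-:5].CC(C)[C:7]#[CH:2]>>CC(=O)[C@H:9]1[N:4]=[N:5][C:7](C(C)C)=[CH:2]1`. Either way two bonds form and a ring of five atoms results.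

Which pairing should be favoured? The forecaster reasoned that the acetyl group would draw density out of the diazo unit and that the isopropyl group would enrich the alkyne. It reasoned that the alkyne should then donate into the diazo unit, with the bond to C9 mattering most. The forecaster argued that the isopropyl group would push density toward C2, so the large lobe of the donating orbital should sit there. That should join C9 with C2 and leave N5 to close onto C7. The forecaster thought that the isopropyl group would get in the way on the rival path, where it would have to approach the carbon carrying the acetyl group. The forecaster expected that the substituted carbon at nitrogen path would have the lower barrier.

What follows is electronic energy at ωB97M-V/def2-TZVP on geometries from B3LYP-D3(BJ)/def2-SVP in the gas phase wherever nothing else is named, with each barrier counted from the separated molecules. The blind forecast that the substituted carbon at nitrogen path would have the lower barrier does not hold: the barrier in electronic energy above the separated molecules at ωB97M-V/def2-TZVP//B3LYP-D3(BJ)/def2-SVP in the gas phase on the substituted carbon at nitrogen path, 18.0 kcal/mol, and that on the substituted carbon at carbon path, 18.9 kcal/mol, are about the same.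

Now look at the geometry of each saddle point. Bond orders are Wiberg bond orders in the IAO basis and charges are IAO charges, at B3LYP-D3(BJ)/def2-SVP. How far have the new bonds come? The calculation gives 2.29 Å for C9-C7 and 2.18 Å for N5-C2 at the transition state of the substituted carbon at carbon path. At the transition state of the substituted carbon at carbon path, C9-C7 and N5-C2 are about equally far along. On the other path the optimised structure has 2.21 Å for C9-C2 and 2.27 Å for N5-C7 at the transition state of the substituted carbon at nitrogen path. The transition state is early in both paths.

Set the two barriers side by side: the barrier in electronic energy above the separated molecules at ωB97M-V/def2-TZVP//B3LYP-D3(BJ)/def2-SVP in the gas phase of the substituted carbon at carbon path and that of the substituted carbon at nitrogen path lie 0.9 kcal/mol apart, which counts as about the same. The substituted carbon at nitrogen path and the substituted carbon at carbon path lie too close to name a winner.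

What do the atoms of the forming ring carry? At the diazo carbon, the charge on C9 at the transition state of the substituted carbon at nitrogen path, -0.16 e, and that at the transition state of the substituted carbon at carbon path, -0.18 e, are about the same. At the end nitrogen, the charge on N5 at the transition state of the substituted carbon at nitrogen path, -0.09 e, is more negative than that at the transition state of the substituted carbon at carbon path, -0.06 e. The alkyne's terminal carbon comes to a charge of -0.25 e on C2 at the transition state of the substituted carbon at carbon path, beside a charge of -0.25 e on C2 at the transition state of the substituted carbon at nitrogen path.

And once the ring has closed, the reaction energy in electronic energy between the separate, relaxed molecules of the two sides at ωB97M-V/def2-TZVP//B3LYP-D3(BJ)/def2-SVP in the gas phase on the substituted carbon at nitrogen path, -50.1 kcal/mol, and that on the substituted carbon at carbon path, -49.6 kcal/mol, are about the same. For the method that built the geometries, the barrier in electronic energy above the separated molecules at B3LYP-D3(BJ)/def2-SVP in the gas phase on the substituted carbon at nitrogen path, 14.4 kcal/mol, and that on the substituted carbon at carbon path, 14.5 kcal/mol, are about the same.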